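At the reactant end of the path, before any bond has started to change, the molecule is `CC1=C(c2cc(F)cc(F)c2)CC=CC1`, and the reaction as drawn, with its reacting atoms labelled, is `C[C:2]1=[C:5](c2cc(F)cc(F)c2)[CH2:11][CH:7]=[CH:10][CH2:8]1>>C[c:2]1[c:5](-c2cc(F)cc(F)c2)[cH:11][cH:7][cH:10][cH:8]1.[H][H]`. The step drawn here, read from left to right, is a loss of dihydrogen from a cyclohexa-1,4-diene to an arene. The reactant is a six-membered carbon ring with two ring double bonds and two methylene carbons, and these two methylene carbons stand across the ring from each other. Going round the ring from C2, the atoms run C5, C11, C7, C10, C8 and back to C2. C5-C2 is one of the double bonds and C10-C7 is the other. C11 and C8 are the methylene carbons: C11 is bonded to C5 and C7, and C8 is bonded to C2 and C10. C11 bears H11 and a second hydrogen, and C8 bears H8 and a second hydrogen. C2 carries a methyl group. C5 carries a phenyl ring with fluorine atoms at both meta positions. C7 and C10 each carry one hydrogen and no other group. The methyl group therefore stands on the ring atom next to C8, and the difluorophenyl group on the ring atom next to C11, while C8 and C11 themselves bear hydrogens alone. The products are the arene `C[c:2]1[cH:8][cH:10][cH:7][cH:11][c:5]1-c1cc(F)cc(F)c1` and dihydrogen `[H][H]`. Two bonds break, H11-C11 and C8-H8, and one bond forms, H11-H8. H11 and H8 thus leave the ring as one molecule, and C11 and C8 each keep one hydrogen. Within the ring, C11-C5, C11-C7, C2-C8 and C8-C10, drawn as single bonds in the reactant, gain double-bond character. C5-C2 and C10-C7, drawn as double bonds in the reactant, become bonds of the arene ring, and their order goes down. The six ring atoms stay joined in the same sequence throughout. In the arene, the methyl group and the difluorophenyl group remain on the neighbouring atoms C2 and C5, and C11, C7, C10 and C8 each carry one hydrogen. How far a bond has come means the share that it has made of its change in Wiberg bond order between the path's two ends; energies are electronic, at B3LYP-D3(BJ)/def2-SVP, in the gas phase, counted from the minimum at the reactant end of the path. 45.2 kcal/mol up to the saddle point, -2.4 kcal/mol from end to end of the path. The saddle point has H11-H8 at 1.03 Å (bond order 0.43), H11-C11 at 1.50 Å (bond order 0.46) and C8-H8 at 1.50 Å (bond order 0.46). On the mean the three forming and breaking bonds have come 48% of their way at the saddle point; the 45 steps of its class computed alike show a median of 47%, eight of ten between 46% and 48%: this step lies at the upper edge of that span, within a point of its end. Up to a reaction energy of -3.4 kcal/mol, their median, these steps make up the more downhill half, with saddle points at a median of 46%; the other half at 48%: in this class the bonds have come less far at the saddle points of the more downhill steps; this step is of the less downhill half. Its class beside two others computed alike, in the order of their median reaction energies; each gives that median and the median of how far the bonds have come at the saddle points: a 1,3-dipolar cycloaddition of a nitrile oxide to an alkene, 1,461 steps: -34.6 kcal/mol, 26%; a [2+2] cycloaddition of two ketenes to a cyclobutane-1,3-dione, 68 steps: -27.8 kcal/mol, 39%; this step's class, 45 steps: -3.4 kcal/mol, 47%. A next step of this step's class has one point to allow for around the class's median: eight of ten or more of its steps keep within that; less far the more downhill that next step is. At the more reliable ωB97M-V/def2-TZVP the median reaction energy for the 1,3-dipolar cycloaddition of a nitrile oxide to an alkene would be about -45 kcal/mol in place of -34.6 kcal/mol.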